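`C[C:6](=O)[O:8]/[CH:4]=[CH:1]\[C:3](c1ccccn1)=[O:7]>>C[C:6](=O)[O:7]/[C:3](c1ccccn1)=[CH:1]\[CH:4]=[O:8]`

`COc1ccc([C:3](=[O:7])/[CH:1]=[CH:4]\[O:8][C:6](C)=O)cc1>>COc1ccc(/[C:3]([O:7][C:6](C)=O)=[CH:1]/[CH:4]=[O:8])cc1`

As drawn, from left to right, either reaction is a 1,5-shift of an acyl group between the two oxygens of an enol ester of a 1,3-dicarbonyl compound.

The single change between the two structures is the group on C3: a 2-pyridyl ring in the 2-pyridyl member, a 4-methoxyphenyl ring in the 4-methoxyphenyl member. The rest of the drawing is shared. Each reactant is an enol ester built on a chain of three carbons. C3 is a ketone carbon, double-bonded to O7 and joined to C1; C1 is double-bonded to C4; C4 carries O8, and O8 carries an acetyl group through its carbonyl carbon, C6. O8 and C3 lie on the same side of the double bond between C1 and C4.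

In both reactions the acetyl group passes from one oxygen to the other: O7-C6 forms and O8-C6 breaks. Along the chain, C3-C1 rises to a double bond, C4-O8 rises to a double bond, O7-C3 drops to a single bond and C1-C4 drops to a single bond.

The changed group is bonded directly to C3, an atom that neither forms nor breaks a bond as drawn but exchanges its double-bond partner, and C3 is next to O7, the oxygen that receives the acetyl group. In the 2-pyridyl member the ring nitrogen is adjacent to the ring carbon bonded to C3; in the 4-methoxyphenyl member the methoxy group stands on the ring position opposite that carbon.

Each product is again an enol ester: C3 carries the ring and the acetylated O7, and C4 is now an aldehyde carbon with O8 as its carbonyl oxygen.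

One set of geometries, from the gas phase, serves both media; which barrier is the lower is said only for gaps over 1.0 kcal/mol; the zero of both barriers is the reactant at its lowest located minimum; all barriers here are electronic energies from one level, B3LYP-D3(BJ)/def2-SVP. In the gas phase, the 2-pyridyl member has a barrier of 14.4 kcal/mol and the 4-methoxyphenyl member one of 12.8 kcal/mol: the two lie 1.6 kcal/mol apart, and the 4-methoxyphenyl member has the lower barrier. For the 2-pyridyl member the barrier in a conductor-like polarizable continuum model of toluene is 15.1 kcal/mol, for the 4-methoxyphenyl member it is 13.2 kcal/mol: the two lie 1.9 kcal/mol apart, and the 4-methoxyphenyl member has the lower barrier. With the change of medium the 2-pyridyl member's barrier moves by +0.7 kcal/mol and the 4-methoxyphenyl member's by +0.4 kcal/mol; with its sign, as the 4-methoxyphenyl member's barrier less the 2-pyridyl member's, the gap reads -1.6 kcal/mol and then -1.9 kcal/mol: a move of 0.3 kcal/mol. Taking the counted pairs of the class together, 311 pairs of 235 reactions, 0.3 kcal/mol is the median size of a barrier's move and 0.2 kcal/mol that of a gap's; eight of ten gaps move by 0.5 kcal/mol or less; 175 of the pairs have a gap that is called in the gas phase: in the conductor-like model of toluene the order is kept in 158 of these, turned round in none and too close to call in 17; this pair is one of those counted. If a further pair of this class is in question, the gap in the gas phase stands for the gap in the conductor-like model of toluene, give or take 0.5 kcal/mol in eight cases of ten; the barriers themselves move somewhat further: 0.3 kcal/mol in the median against 0.2 kcal/mol, less than twice as far; how true the continuum model is lies outside these numbers. This pair's gap moves by 0.3 kcal/mol, within the allowance of 0.5 kcal/mol; the pair's order holds: the 4-methoxyphenyl member has the lower barrier in the gas phase and in the conductor-like model of toluene.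

How often such an estimate holds was counted on some computed cases of the class; for further cases it may hold less often.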